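`Cl/[CH:8]=[CH:7]/[O:5][CH2:2][C:6]#[CH:4]>>Cl[C@H:8]([CH:4]=[C:6]=[CH2:2])[CH:7]=[O:5]`

`COc1ccc(/[CH:8]=[CH:7]/[O:5][CH2:2][C:6]#[CH:4])cc1>>COc1ccc([C@H:8]([CH:4]=[C:6]=[CH2:2])[CH:7]=[O:5])cc1`

Read from left to right, both reactions drawn here are of one class: each is a propargyl Claisen-type [3,3]-sigmatropic rearrangement to an allene.

The single change between the two structures lies on C8, an atom that gains a bond in the reaction: the chloro member carries a chlorine atom there, and the 4-methoxyphenyl member carries a benzene ring, joined to C8 through one ring carbon, with a methoxy group on the ring carbon opposite. Every atom of the reacting chain is the same in both. Each reactant is an ether whose oxygen O5 links two carbon arms. One arm is a vinyl unit, with C7 bonded to O5 and double-bonded to C8. The other is a propargyl unit, in which the methylene carbon C2 is bonded to O5 and to C6, and C6 is triple-bonded to the terminal carbon C4. In both reactions the new bond C8-C4 forms and O5-C2 breaks, and the reacting atoms form a ring of six atoms at the transition state. In the same step C7-O5 rises to a double bond, C8-C7 drops to a single bond, C2-C6 rises to a double bond, and the triple bond C6-C4 becomes a double bond. Each product is an aldehyde with C7 as its carbonyl carbon, and C8, which keeps its chlorine or its 4-methoxyphenyl group, joins that carbon to the allene C4, C6, C2.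

Every barrier below is computed at B3LYP-D3(BJ)/def2-SVP in the gas phase; no lower barrier is named where the two lie within 1.0 kcal/mol; for either member a barrier is the height above the reactant at its lowest located minimum; both kinds of energy are computed on one set of geometries, optimised at B3LYP-D3(BJ)/def2-SVP, with the harmonic frequencies from there; for the free energies every molecule counts as an ideal gas at 1 atm and 298.15 K.

In electronic energy the barrier is 25.6 kcal/mol for the chloro member and 26.2 kcal/mol for the 4-methoxyphenyl member: 0.6 kcal/mol apart, and so too close to call.

The chloro member comes to a barrier of 24.3 kcal/mol in free energy, the 4-methoxyphenyl member to one of 25.5 kcal/mol; the gap is 1.2 kcal/mol, and the lower barrier is the chloro member's.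

The change from electronic energy to free energy moves the chloro member's barrier by -1.3 kcal/mol and the 4-methoxyphenyl member's by -0.7 kcal/mol: the gap (the 4-methoxyphenyl member's barrier less the chloro member's) goes from +0.6 kcal/mol to +1.2 kcal/mol and so moves by 0.6 kcal/mol.

With 79 pairs of 54 reactions of this class counted, the sizes of the moves have these medians: 1.0 kcal/mol for a barrier, 0.5 kcal/mol for a gap; for eight of ten gaps the move is 1.0 kcal/mol or less; of the 64 pairs whose gap is called in electronic energy, the order in free energy is the same in 62, the reverse in none and too close to call in 2; this pair is among those counted.

With a further pair of the class in view, the gap in free energy is usually found within 1.0 kcal/mol of the gap in electronic energy; a single barrier is another matter: its median move, 1.0 kcal/mol, is at least twice the gap's, 0.5 kcal/mol; what is counted is what the change of the kind of energy does to a pair's gap, not the error of the harmonic treatment.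

Worked on this pair: a move of 0.6 kcal/mol, within the allowance of 1.0 kcal/mol; the order of the two is too close to call in electronic energy and called in free energy, with the chloro member the lower.

How often such an estimate holds was counted on some computed cases of the class; for further cases it may hold less often.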